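Notes to self on the fork between a bromine-bearing diene and a cyano alkyne.

Start with what is drawn. The diene is `Br[C:7]([CH:4]=[CH2:3])=[CH2:5]`. The bromine sits on C7, an inner carbon of the diene. C7 is bonded directly to the methylene end C5, and it reaches the other methylene end, C3, through C4. C4 bears a hydrogen. So the two diene ends have different neighbours: C5 stands next to the bromine-bearing carbon, and C3 stands next to the carbon with the hydrogen. The partner is `C[C:6]#[C:1]C#N`, with a methyl group on C6, a cyano group on C1 and the triple bond C1-C6 between them.

Each diene end can meet either alkyne carbon, and that gives two paths. On the para path, C3-C1 and C5-C6 form, as in `Br[C:7]([CH:4]=[CH2:3])=[CH2:5].C[C:6]#[C:1]C#N>>C[C:6]1=[C:1](C#N)[CH2:3][CH:4]=[C:7](Br)[CH2:5]1`. On the meta path, C3-C6 and C5-C1 form, as in `Br[C:7]([CH:4]=[CH2:3])=[CH2:5].C[C:6]#[C:1]C#N>>C[C:6]1=[C:1](C#N)[CH2:5][C:7](Br)=[CH:4][CH2:3]1`. In the para product, `C[C:6]1=[C:1](C#N)[CH2:3][CH:4]=[C:7](Br)[CH2:5]1`, C5 links C7 to the methyl-bearing C6, and C3 links C4 to the cyano-bearing C1. In the meta product, `C[C:6]1=[C:1](C#N)[CH2:5][C:7](Br)=[CH:4][CH2:3]1`, C5 links C7 to the cyano-bearing C1, and C3 links C4 to the methyl-bearing C6. Both products hold a six-membered ring. The drawn changes inside the two partners are shared by both paths: C4-C7 rises to a double bond, C3-C4 and C7-C5 each drop to a single bond, and the alkyne bond C1-C6 drops to a double bond. The fork is therefore only a matter of which end joins which alkyne carbon.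

The forecaster reasoned that the filled orbital of the diene and the empty orbital of the alkyne would carry the main interaction. The forecaster reasoned that the cyano group would place the large lobe of the empty orbital on the remote carbon C6. It reasoned that bromine would act as a weak lone-pair donor and would enlarge the filled-orbital coefficient on C5. Pairing large with large should then join C5 to C6 and C3 to C1. The forecaster expected that the meta path would lose some of this stabilization. The forecaster expected that the para path would have the lower barrier.

Energies are given in electronic energy at ωB97M-V/def2-TZVP//B3LYP-D3(BJ)/def2-SVP in the gas phase and a barrier is counted from the separated molecules, unless something else is named. On the two barriers, the blind forecast that the para path would have the lower barrier does not hold: the barrier in electronic energy above the separated molecules at ωB97M-V/def2-TZVP//B3LYP-D3(BJ)/def2-SVP in the gas phase on the meta path, 23.3 kcal/mol, and that on the para path, 22.7 kcal/mol, are about the same. Put as a gap, the barrier in electronic energy above the separated molecules at ωB97M-V/def2-TZVP//B3LYP-D3(BJ)/def2-SVP in the gas phase of the para path and that of the meta path lie 0.6 kcal/mol apart, which counts as about the same. The para path and the meta path lie too close to name a winner.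

Both transition states have the reacting atoms in a ring of six atoms. What else can be said about them? By bond order is meant the Wiberg bond order in the IAO basis, by charge the IAO charge, at B3LYP-D3(BJ)/def2-SVP. The transition state is early in both paths. Take the alkyne carbons: there are -0.11 e on C1 at the para transition state and 0.03 e on C6. On the other path the same two atoms carry -0.11 e on C1 at the meta transition state and 0.03 e on C6. The two paths are about the same in the mean share of their change in bond order that the two forming bonds have made, the charge on C3 and the charge on C5, all at the transition state. Then the synchronicity: the synchronicity at the meta transition state, 0.87, is larger than that at the para transition state, 0.77.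

Now the far end of each path, the products drawn at the start. For the overall step, the reaction energy in electronic energy between the separate, relaxed molecules of the two sides at ωB97M-V/def2-TZVP//B3LYP-D3(BJ)/def2-SVP in the gas phase on the meta path, -65.1 kcal/mol, and that on the para path, -65.4 kcal/mol, are about the same.

The calculation behind the geometries has barriers of its own, worth keeping beside the ones above. There the meta path has a barrier of 18.2 kcal/mol in electronic energy above the separated molecules at B3LYP-D3(BJ)/def2-SVP in the gas phase on the meta path. The para path has a barrier of 17.2 kcal/mol in electronic energy above the separated molecules at B3LYP-D3(BJ)/def2-SVP in the gas phase on the para path.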